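What changes in this step, atom by atom, and what does the calculation make of it?

Take the reaction as drawn, with the groups on its reacting atoms in view: `CC(C)(C(=O)C(F)(F)F)[C:4]#[CH:3].C[S:2][OH:7]>>CC(C)(C(=O)C(F)(F)F)[C:4](=[CH2:3])[S@:2](C)=[O:7]`.

The step drawn here, read from left to right, is a syn addition of a sulfenic acid to an alkyne over five centres, giving the vinyl sulfoxide.

The alkyne is a terminal one: C3 is its end carbon and carries one hydrogen, and C4 is joined by the triple bond to C3 and by a single bond to a carbon that bears two methyl groups and a ketone carbonyl, whose other side is a trifluoromethyl group. In the sulfenic acid, S2 bears a methyl group and O7, and O7 bears H7. In the product, H7 has left O7 and is bonded to C3, which is now a methylene end with two hydrogens. The O7-H7 bond is lost and the C3-H7 bond is new. The second new bond is C4-S2, which places sulfur on the inner carbon of the former alkyne. C3-C4, a triple bond in the alkyne, is a double bond in the product. S2 now carries the methyl group, C4 and O7, and the sulfur-oxygen link is drawn as a double bond. The product is drawn with one definite configuration at this sulfur.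

One set of geometries, optimised at B3LYP-D3(BJ)/def2-SVP, serves both levels; the comparison is of electronic energies in the gas phase; a reaction energy is the difference between the separate, relaxed molecules of the two sides. For this step the calculation gives a reaction energy of -20.2 kcal/mol at B3LYP/def2-SVP and of -30.8 kcal/mol at B3LYP-D3(BJ)/def2-SVP; that is a shift of -10.6 kcal/mol. Within the class, over 289 counted steps, the shift has a median of -7.2 kcal/mol, eight of ten from -9.7 kcal/mol to -5.6 kcal/mol; this step is among those counted and lies under that span. For a further step in this class, the estimate of the reaction energy at B3LYP-D3(BJ)/def2-SVP is the value at B3LYP/def2-SVP less 7.2 kcal/mol; the margin is 2.5 kcal/mol, that span's farthest reach from its median; such a margin covers the move from one level to the other and says nothing of the error left at the second. This step by the rule: -20.2 kcal/mol less 7.2 kcal/mol comes to -27.4 kcal/mol, against -30.8 kcal/mol at B3LYP-D3(BJ)/def2-SVP; the difference, 3.4 kcal/mol, is outside the margin.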